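What could the forecaster see, and what could it not? It saw the structures, the bonds that change, the level and the medium; it saw no number of the calculation. The reaction as drawn is `C[CH:4]=O.C[C:6](O)=[C:1](C)C>>C[C:4](=O)[C:6](C)(O)[CH:1](C)C`. Partner A is `C[CH:4]=O`, which bears H4 and C4, and partner B is `C[C:1](C)=[C:6](C)O`, which bears C1 and C6.

Read off the drawing, C1-H4 forms and C6-C4 forms, while C4-H4 breaks and C6-C1 drops to a single bond. C6 carries a hydroxyl group and a methyl group, C1 carries two methyl groups, and C4 carries a methyl group and the carbonyl oxygen. The atoms C4, H4, C1 and C6 make up one ring of four atoms at the transition state. What has to be known beyond that? How high the barrier stands, how long C1-H4 and C6-C4 are at the transition state, and where that point lies on the path.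

The forecaster reasoned that the oxygen on C6 would make C1 the electron-rich carbon. It reasoned that C1 would then have to receive a hydrogen and would be kept from attacking the electrophilic carbonyl carbon. The forecaster argued that C6 would prefer to carry positive character, yet would have to bond to the electrophilic C4. The forecaster concluded that the polarities would fight the mechanism. The forecaster judged that all of this would count against the step when it came to the barrier. The hydrogen should travel roughly symmetrically between C4 and C1, with C1-H4 stretched but partly formed. The forecaster expected C6-C4 to form later than the hydrogen shift and to be still long at the saddle point. The forecaster concluded that the transition state should lie centrally on the path.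

Is there one saddle point between the two ends, or a stop on the way? In the calculation the path has a single stage, and the transition state carries a single imaginary frequency of 848i cm-1. Which atoms move in that mode? C1-H4 makes up 75% of the stretching of the three forming and breaking bonds in the imaginary mode, and C4-H4 makes up 16% of the stretching of the three forming and breaking bonds in the imaginary mode. C6-C4 makes up 9% of the stretching of the three forming and breaking bonds in the imaginary mode.

How long are the bonds at that point? The yardstick for the new bond to H4 is C1-H4 measuring 1.10 Å at the product end of the path. The optimised transition state has C1-H4 measuring 1.67 Å at the transition state. The forecast of 1.45 Å for C1-H4 is 0.22 Å shorter than the calculated value. For the new carbon-carbon bond, the product end supplies C6-C4 measuring 1.54 Å at the product end of the path. The transition state has C6-C4 measuring 1.69 Å at the transition state. The forecast of 2.05 Å for C6-C4 is 0.36 Å longer than the calculated value. And the bond that must go? The path gives C4-H4 measuring 1.12 Å at the reactant end of the path and C4-H4 measuring 1.22 Å at the transition state.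

How much bonding stands behind these lengths? By bond order is meant the Wiberg bond order in the IAO basis, by charge the IAO charge, at B3LYP-D3(BJ)/def2-SVP. The bond order of C1-H4 at the transition state, 0.22, is smaller than that of C6-C4, 0.71. The remaining two changing bonds show a bond order of 0.65 for C4-H4 at the transition state and a bond order of 1.03 for C6-C1. By both length and bond order, H4 stays closer to C4 than in the roughly symmetric transfer that was forecast. How far has each bond come from its start? C1-H4 has made 23% of its change in bond order, and C4-H4 has made 28% of its change in bond order. C6-C4 has made 76% of its change in bond order. On average the three forming and breaking bonds stand at 43% of their change in bond order. The calculation adds a synchronicity of 0.61 at the transition state. Along the path C1-H4 lags behind C6-C4, and along the path C4-H4 lags behind C6-C4. The forecast that C6-C4 would form later than the hydrogen shift does not hold. Where, then, does the transition state stand on the path? The blind forecast that the transition state would be central holds: the saddle point is central.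

What does reaching that structure cost? What follows is electronic energy at ωB97M-V/def2-TZVP on geometries from B3LYP-D3(BJ)/def2-SVP in the gas phase wherever nothing else is named, with each barrier counted from the complex of the two partners. The path as a whole carries a reaction energy of -23.3 kcal/mol in electronic energy between the minima at the two ends of the path at ωB97M-V/def2-TZVP//B3LYP-D3(BJ)/def2-SVP in the gas phase. What does each partner pay to take its place in the ring? The electronic distortion energy of partner A at B3LYP-D3(BJ)/def2-SVP in the gas phase, 33.6 kcal/mol, is larger than that of partner B, 25.4 kcal/mol. Set beside these comes an electronic interaction energy of -22.6 kcal/mol between the two distorted partners at the transition state at B3LYP-D3(BJ)/def2-SVP in the gas phase. One figure for the height of the step is a 36.3 kcal/mol barrier in electronic energy above the separated molecules at B3LYP-D3(BJ)/def2-SVP in the gas phase. The other figure is a 46.2 kcal/mol barrier in electronic energy above the complex of the two partners at ωB97M-V/def2-TZVP//B3LYP-D3(BJ)/def2-SVP in the gas phase. The blind forecast of 58.0 kcal/mol for the barrier in electronic energy above the complex of the two partners at ωB97M-V/def2-TZVP//B3LYP-D3(BJ)/def2-SVP in the gas phase lies 11.8 kcal/mol over the calculated value.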